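Two new bonds have to be made in `[CH2:6]=[S+:8][O-:9].CC[C:7]#[C:1]C(=O)OC>>CC[C:7]1=[C:1](C(=O)OC)[CH2:6][S:8][O:9]1`: C6-C1 and O9-C7. Two drawn multiple bonds give way to make room for them. C6-S8, a double bond in the reactant, drops to a single bond, and C1-C7, a triple bond in the reactant, drops to a double bond. S8-O9 is drawn as a single bond on both sides of the arrow, so the drawing alone assigns it no change. No bond breaks as drawn: every atom of `C=[S+][O-]` stays attached to its neighbours.

Take the partners in turn. In `[CH2:6]=[S+:8][O-:9]` the chain runs from the methylene carbon C6 through S8 to O9, with a formal positive charge on S8 and a formal negative charge on O9. The two ends of that chain, C6 and O9, are the atoms that take up new bonds, and S8 in the middle takes up none. In `CC[C:7]#[C:1]C(=O)OC` the triple bond joins C1, which carries the ester group, to C7, which carries the ethyl group. The two alkyne carbons differ, so the drawing has to say which goes where: C6 joins C1, the ester-bearing carbon, and O9 joins C7, the ethyl-bearing carbon.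

In `CC[C:7]1=[C:1](C(=O)OC)[CH2:6][S:8][O:9]1` the formal charges are gone, and a ring of five atoms closes, running C7, C1, C6, S8, O9 and back to C7. The ester group stays on C1 and the ethyl group on C7, and C1-C7 is the double bond of the ring. S8 is held by single bonds to C6 and O9, and C6 is a ring methylene between C1 and S8. C6-C1 and O9-C7 form in the same step, and at the saddle point the reacting atoms form a ring of five atoms.

No structure was relaxed in a solvent: each number there rests on single points at the gas-phase geometries and is set against the gas phase; energies are electronic, at B3LYP-D3(BJ)/def2-SVP, the barrier counted from the complex of the two partners; 0.5 kcal/mol or less counts as about the same. The calculation gives the step a barrier of 16.1 kcal/mol in the gas phase. Acetonitrile raises the barrier by 0.6 kcal/mol in the conductor-like model and raises it by 0.1 kcal/mol in SMD: the second counts as about the same as in the gas phase. Toluene raises the barrier by 0.3 kcal/mol in the conductor-like model and lowers it by 0.1 kcal/mol in SMD: both count as about the same as in the gas phase. In the conductor-like model the barrier comes out about the same in acetonitrile and in toluene: 0.3 kcal/mol apart. Charges are IAO charges. The labelled atoms are C6, S8 and O9 of `[CH2:6]=[S+:8][O-:9]` and C1 and C7 of `CC[C:7]#[C:1]C(=O)OC`; at them C6-C1 and O9-C7 form, C6-S8 drops to a single bond, C1-C7 drops to a double bond, and S8-O9 is drawn single on both sides. At the transition state the labelled atoms bear 0.33 e less charge, signs aside, than at the reactant end of the path. Of every 100 steps computed alike whose labelled atoms bear over 0.10 e less charge, signs aside, at the transition state, acetonitrile in the conductor-like model lowers the barrier in 31, leaves it about the same in 35 and raises it in 34: this step is one of the 34 with the higher barrier; in SMD acetonitrile leaves this step's barrier about the same.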